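Notes to self on `[H]/N=[CH:8]/[C:3](C)=[C:1]=[N:2]C>>[H]/N=[CH:8]/[N:2](C)[C:1]#[C:3]C`. Start with what sits where. In the reactant `[H]/N=[CH:8]/[C:3](C)=[C:1]=[N:2]C`, C3 carries a methyl group and the imine carbon C8, and it is doubly bonded to C1. C1 is the middle atom of a cumulated unit, doubly bonded on its other side to N2, and N2 carries a methyl group of its own. C8 holds one hydrogen and the imine nitrogen, which has an N-H bond. In the product `[H]/N=[CH:8]/[N:2](C)[C:1]#[C:3]C`, C8 keeps its hydrogen and its imine nitrogen but is now attached to N2.

So the whole imine group moves across the cumulated unit. C3-C8 breaks and C8-N2 forms. As drawn, C3-C1 goes from a double to a triple bond, and N2-C1 drops to a single bond. Both methyl groups stay where they are. At the saddle point the reacting atoms C8, C3, C1 and N2 form a ring of four atoms.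

Open questions for these notes: how high is the barrier for this migration, and how far does that number differ when the energy is taken at another level on the same optimised structures?

Conventions before any energy: the level is B3LYP-D3(BJ)/def2-SVP in the gas phase and the energies are given in electronic energy, unless something else is named; a barrier is counted from the minimum at the reactant end of the path.

Shifts come ahead of the absolute values. Leaving out the D3 term of the geometry's own level comes up as the opening comparison: set against B3LYP-D3(BJ)/def2-SVP, B3LYP/def2-SVP//B3LYP-D3(BJ)/def2-SVP raises the barrier, counted from the minimum at the reactant end of the path, by 1.1 kcal/mol, both in electronic energy in the gas phase. The other single-point level is next: set against B3LYP-D3(BJ)/def2-SVP, ωB97M-V/def2-TZVP//B3LYP-D3(BJ)/def2-SVP raises the barrier, counted from the minimum at the reactant end of the path, by 3.1 kcal/mol, both in electronic energy in the gas phase.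

Now the barriers themselves, in that order of levels: keeping the structures of the saddle point and of the minima on both sides as B3LYP-D3(BJ)/def2-SVP gave them, the barrier in electronic energy above the minimum at the reactant end of the path in the gas phase is 84.1 kcal/mol at B3LYP-D3(BJ)/def2-SVP, 85.1 kcal/mol at B3LYP/def2-SVP and 87.1 kcal/mol at ωB97M-V/def2-TZVP.

Reaction energies get their own paragraph. The geometry's own level yields a reaction energy in electronic energy between the minima at the two ends of the path at B3LYP-D3(BJ)/def2-SVP in the gas phase that comes to 8.2 kcal/mol. Next to it stands a reaction energy in electronic energy between the minima at the two ends of the path at B3LYP/def2-SVP//B3LYP-D3(BJ)/def2-SVP in the gas phase that comes to 7.9 kcal/mol. The remaining single point comes out as a reaction energy in electronic energy between the minima at the two ends of the path at ωB97M-V/def2-TZVP//B3LYP-D3(BJ)/def2-SVP in the gas phase that comes to 8.2 kcal/mol.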